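Which groups sit on the reacting atoms? The step is drawn as `O=[N+]([O-])c1cccc(C[CH2:9][C:7](=O)[CH:6]=[N+:8]=[N-:2])c1>>[N:2]#[N:8].O=[N+]([O-])c1cccc(C[CH2:9][CH:6]=[C:7]=O)c1`. The step drawn here, read from left to right, is a Wolff rearrangement.

What stands at the reacting end of the reactant? C7 is a ketone carbonyl carbon with no hydrogen. Besides its oxygen, it is bonded to the methylene carbon C9 and the diazo carbon C6. C6 bears one hydrogen and is double-bonded to N8. N8 carries a formal positive charge, and the terminal atom N2 carries a formal negative charge.

What lies beyond C9? C9 is bonded to a second methylene carbon, and that carbon is bonded to a benzene ring. A nitro group stands on the ring, meta to the chain.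

Which bonds change? C6-N8 breaks, and N8 departs with N2. C9-C7 breaks and C9-C6 forms. These two carbons, C9 and C6, are joined through C7 in the reactant, and C9 passes from C7 to C6, taking the chain with it. C7-C6, a single bond in the reactant, rises to a double bond.

What comes out? One product is dinitrogen, `[N:2]#[N:8]`, with a triple bond N8-N2 and neither formal charge. The other is the ketene `O=[C:7]=[CH:6][CH2:9]Cc1cccc([N+](=O)[O-])c1`. In it, C7 stands between C6 and the oxygen, with a double bond to each. C6 is bonded to C7, C9 and one hydrogen.

A barrier is counted from the reactant at its lowest located minimum; the structures are the gas-phase ones throughout, and a solvent model is laid on them in single-point calculations; the barriers told here are electronic energies, all at B3LYP-D3(BJ)/def2-SVP.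

This step's barrier stands at 43.1 kcal/mol in a conductor-like polarizable continuum model of acetonitrile and at 43.5 kcal/mol in the SMD (solvation model based on density) continuum model of acetonitrile; the shift with the change of model is +0.4 kcal/mol.

Looking at all 110 counted steps of this class, this change of model moves the barrier by +0.6 kcal/mol in the median; +0.3 kcal/mol to +0.8 kcal/mol covers eight of ten steps; this step is one of the counted; it lies within that span.

With a further step of the class in view, add 0.6 kcal/mol to the value in the conductor-like model of acetonitrile, and the result estimates that step's barrier in the SMD model of acetonitrile; that estimate has a margin of 0.3 kcal/mol (so far does the span reach from its median); the margin is on the shift alone, not on how true either model is.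

On the present step 43.1 kcal/mol plus 0.6 kcal/mol comes out at 43.7 kcal/mol; computed in the SMD model of acetonitrile, the barrier is 43.5 kcal/mol, so that 0.2 kcal/mol lies between the two, inside the margin; without the 0.6 kcal/mol of the rule the gap is 0.4 kcal/mol. On the same geometries the more reliable ωB97M-V/def2-TZVP puts this step's gas-phase barrier 9.0 kcal/mol lower than B3LYP-D3(BJ)/def2-SVP does.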